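`C[C:8](=[CH2:5])/[CH:6]=[CH:2]/Cl.N#C/[CH:4]=[CH:7]/Cl`

Student: When somebody quotes "the barrier" of this cycloaddition, which number is meant?

Tutor: Look at the ring of six reacting atoms: C5, C8, C6 and C2 of the diene `C[C:8](=[CH2:5])/[CH:6]=[CH:2]/Cl`, and C4 and C7 of its partner `N#C/[CH:4]=[CH:7]/Cl`. C5-C7 forms and C2-C4 forms. C5-C8, C6-C2 and C7-C4 each drop to a single bond, while C8-C6 rises to a double bond, and the result is the cyclohexene `C[C:8]1=[CH:6][C@H:2](Cl)[C@@H:4](C#N)[C@H:7](Cl)[CH2:5]1`. The transition state is the exo one. That is one saddle point, and it still leaves two questions open. In which kind of energy is its height given? And from where is that height counted?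

A convention comes before any value: energies are given in electronic energy at ωB97M-V/def2-TZVP//B3LYP-D3(BJ)/def2-SVP in the gas phase, unless something else is named, and a barrier is counted from the separated molecules. In that convention the calculation finds a barrier in electronic energy above the separated molecules at ωB97M-V/def2-TZVP//B3LYP-D3(BJ)/def2-SVP in the gas phase that comes to 19.9 kcal/mol.

Now walk through the kinds of energy while keeping the zero where it is. With the vibrations at rest included, the step has a barrier in electronic energy with zero-point energy above the separated molecules at ωB97M-V/def2-TZVP//B3LYP-D3(BJ)/def2-SVP in the gas phase that comes to 21.0 kcal/mol. The thermal terms come next and give a barrier in enthalpy above the separated molecules at ωB97M-V/def2-TZVP//B3LYP-D3(BJ)/def2-SVP in the gas phase that comes to 20.5 kcal/mol. The free energy of activation is the difference in free energy between the transition state and the chosen starting point, and it is the quantity that enters the rate constant. For this saddle point the harmonic treatment yields a barrier in free energy (harmonic, 1 atm) above the separated molecules at ωB97M-V/def2-TZVP//B3LYP-D3(BJ)/def2-SVP in the gas phase that comes to 33.4 kcal/mol. How are the softest vibrations handled? Treated the other way, they lead to a barrier in free energy (low modes after Grimme, 1 atm) above the separated molecules at ωB97M-V/def2-TZVP//B3LYP-D3(BJ)/def2-SVP in the gas phase that comes to 34.5 kcal/mol. Which standard state is meant? With the same handling of the low modes, the other standard state gives a barrier in free energy (low modes after Grimme, 1 M) above the separated molecules at ωB97M-V/def2-TZVP//B3LYP-D3(BJ)/def2-SVP in the gas phase that comes to 32.6 kcal/mol.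

Then the second question. The two molecules can meet and form a complex, and that complex is a starting point of its own. Counted from it, the same saddle point has a barrier in electronic energy above the complex of the two partners at ωB97M-V/def2-TZVP//B3LYP-D3(BJ)/def2-SVP in the gas phase that comes to 22.7 kcal/mol. For the free energy, the computed value is a barrier in free energy (low modes after Grimme, 1 atm) above the complex of the two partners at ωB97M-V/def2-TZVP//B3LYP-D3(BJ)/def2-SVP in the gas phase that comes to 25.2 kcal/mol. How far apart do the two zeros lie at the level of the geometry? There, counted from the complex of the two partners the barrier in electronic energy at B3LYP-D3(BJ)/def2-SVP in the gas phase is 4.7 kcal/mol higher than counted from the separated molecules. One caution: in a basis of this size each partner borrows the other's basis functions once the two are close, which lowers the complex and the transition state by a few kcal/mol against the separated molecules (basis-set superposition).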